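We begin at the reactant end of the path, before any bond has started to change. The molecule there is `FC(F)(F)O[C:8]([CH2:4][CH2:1][CH:2]=[CH2:6])=[CH2:9]`, and the path ends at `FC(F)(F)O[C:8](=[CH2:4])[CH2:9][CH2:6][CH:2]=[CH2:1]`. The step drawn here, read from left to right, is a Cope rearrangement.

Read along its chain, the reactant is an open molecule with two carbon-carbon double bonds. C8 and C9 make up one of them, C2 and C6 the other. Two methylene carbons, C4 and C1, link the two double bonds: C8 is bonded to C4, C4 to C1, and C1 to C2. The six carbons C9, C8, C4, C1, C2 and C6 are the reacting atoms, and the chain they form runs from one methylene end, C9, to the other, C6.

The new bond C6-C9 joins those two methylene ends. In the same step C1-C4 breaks, and this is the bond between the two linking carbons. Each double bond moves along the chain. C2-C1 rises to a double bond and C6-C2 drops to a single bond. C4-C8 rises to a double bond and C8-C9 drops to a single bond. In the product, C4 and C1 are the methylene ends, while C9 and C6 are the linking carbons. Written without labels, the two ends of the path are one and the same structure, and the labels tell which carbons have exchanged roles.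

One group beyond hydrogen stands at the reacting atoms. C8 bears an oxygen, and that oxygen bears a trifluoromethyl group, whose carbon carries three fluorines. The oxygen stays on C8 from one end of the path to the other, and it is outside the set of reacting atoms, as is the trifluoromethyl group. C8 is bonded to C9, one end of the forming bond, and to C4, one end of the breaking bond. C2 stands in the matching place, bonded to C6 and to C1, and it bears one hydrogen. C9, C4, C1 and C6 bear two hydrogens each. At the saddle point the reacting atoms form a ring of six atoms, in the shape of a chair.

How far a bond has come means the share that it has made of its change in Wiberg bond order between the path's two ends; energies are electronic, at B3LYP-D3(BJ)/def2-SVP, in the gas phase, counted from the minimum at the reactant end of the path. The barrier comes to 31.7 kcal/mol, the reaction energy to -1.0 kcal/mol. At the saddle point C6-C9 measures 2.04 Å (bond order 0.50) and C1-C4 measures 2.03 Å (bond order 0.50). 50%: so far, on the mean, the two forming and breaking bonds have come at the saddle point; over 509 steps of the class, computed alike, the median is 49%, and the middle eight tenths run from 47% to 53%: this step lies inside that span. These steps split at their median reaction energy, -2.0 kcal/mol: the half with the lower reaction energies has its saddle points at a median of 48%, the other half at 50%: in this class the bonds have come less far at the saddle points of the steps with the lower reaction energies; this step is of the half with the higher reaction energies. Three classes computed alike, in the order of their median reaction energies, each with that median and with the median of how far the bonds have come at its saddle points: a 1,3-dipolar cycloaddition of an azimine to an alkyne, 158 steps: -51.5 kcal/mol, 30%; a Wolff rearrangement, 90 steps: -23.2 kcal/mol, 40%; this step's class, 509 steps: -2.0 kcal/mol, 49%. Within 4 points of the median of this step's class: there lie eight of ten or more of its steps, and so much a next step of the class has to allow for; less far the lower that next step's reaction energy. At the more reliable ωB97M-V/def2-TZVP the median reaction energy for the Wolff rearrangement would be about -33 kcal/mol in place of -23.2 kcal/mol.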